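`COC(=O)[C:1]1=[C:6](c2ncco2)[O:3][C:4](=[O:8])[C:5]1=[O:9]`

A methyl ester group sits on C1 and an oxazole ring sits on C6, joined there through the oxazole carbon that lies between its nitrogen and its oxygen; C1 and C6 both belong to the five-membered ring of the reactant in `COC(=O)[C:1]1=[C:6](c2ncco2)[O:3][C:4](=[O:8])[C:5]1=[O:9]>>COC(=O)[C:1]([C:6](c1ncco1)=[O:3])=[C:5]=[O:9].[C-:4]#[O+:8]`. The step drawn here, read from left to right, is a loss of carbon monoxide from a furan-2,3-dione to an alpha-oxoketene. The five-membered ring runs C1, C6, O3, C4, C5, and O3 is its one oxygen atom. C1 and C6 share the ring's carbon-carbon double bond. C4 stands between O3 and C5 and carries the carbonyl oxygen O8, which makes O3, C4 and O8 the cyclic ester of the ring. C5 stands between C4 and C1 and carries the carbonyl oxygen O9, a ketone carbonyl. The two carbonyl carbons C4 and C5 are directly bonded to each other, the ester group on C1 is attached next to C5, and the oxazole on C6 is attached next to O3. None of the five ring atoms bears a hydrogen. Two bonds break: O3-C4 and C4-C5. These are the two bonds that tie C4 into the ring, so the ring opens and C4 departs with O8 as carbon monoxide. C4-O8, a double bond as drawn in the reactant, is the triple bond of `[C-:4]#[O+:8]`, with a formal negative charge on C4 and a formal positive charge on O8. Three other bonds change their drawn order. O3-C6 rises to a double bond. C1-C6 drops to a single bond. C5-C1 rises to a double bond. The organic product `COC(=O)[C:1](=[C:5]=[O:9])[C:6](=[O:3])c1ncco1` has a ketone at C6, which bears the oxazole ring, and a ketene unit made of C1, C5 and O9, with the ester group on C1.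

On geometries from B3LYP-D3(BJ)/def2-SVP throughout: electronic energies in the gas phase, with barriers from the reactant at its lowest located minimum. This step's barrier reads 27.4 kcal/mol at B3LYP-D3(BJ)/def2-SVP and 25.8 kcal/mol at ωB97M-V/def2-TZVP, a move by -1.6 kcal/mol. Over 219 steps of the class, computed alike, that change has a median of -0.5 kcal/mol; its middle eight tenths run from -2.4 kcal/mol to +0.3 kcal/mol: this step lies inside that span. Between B3LYP-D3(BJ)/def2-SVP and ωB97M-V/def2-TZVP the class's median move is small, -0.5 kcal/mol: on a next step of this class computed alike it is the allowance that counts: 1.9 kcal/mol around the barrier at B3LYP-D3(BJ)/def2-SVP with the median added, as in eight of ten or more of these steps. This step's own sum, 26.9 kcal/mol, misses its barrier at ωB97M-V/def2-TZVP by 1.1 kcal/mol: within the allowance.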